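I start with the drawn structures: `CCC([C:1]#[CH:2])(Nc1nc(NC)nc(-n2ncnc2)n1)CC.[N:7](=[N+:6]=[N-:4])c1ccc(OC)cc1>>n1c(nc(nc1NC)-n1ncnc1)NC(CC)(CC)[c:1]1[n:7](-c2ccc(OC)cc2)[n:6][n:4][cH:2]1`. The substrate has its alkyne on a quaternary carbon. That carbon bears two ethyl groups and an amino nitrogen, and the nitrogen links to a triazine ring. C1 is the internal alkyne carbon. C2 is the terminal one, and it bears the hydrogen. In the anisyl azide, N7 bears the aryl ring, N6 is the central nitrogen and N4 is the terminal one. I read off the new connections. C2-N4 forms. C1-N7 forms. In the product, C1, C2, N4, N6 and N7 make up one triazole ring, with the aryl ring on N7 and the quaternary carbon on C1.

This is a cycloaddition of an azide to a terminal alkyne that gives the 1,5-triazole.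

What can be argued from the drawing? I take the forecaster's line. The forecaster was given the drawings, the bonds that change, the method and the questions, but no number. The forecaster reasoned that the azide would have to bend from near linearity. It reasoned that the alkyne would have to bend at both carbons before much bonding was repaid. The forecaster thought that this alkyne would offer no strong electronic help. The forecaster judged that the anisyl group would have little effect on so unpolarised a partner. The forecaster expected the group on C1 and the aryl ring on N7 to get in each other's way. It reasoned that this would push the barrier above that of a simple alkyne. The forecaster assumed that contacts between the partners would be partly lost at the transition state. It reasoned that this would add a little more. The forecaster expected the same contact between the group on C1 and the aryl ring to hold C1 back from N7. It reasoned that the terminal carbon C2 could close further on N4.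

I turn to the calculation.

Both geometries and energies were computed with OrbMol v2, which is a neural network potential. The potential stands in for ωB97M-V/def2-TZVPD. A small network taught on like steps at the potential's target DFT level corrected geometries and energies alike. The measure is gas-phase electronic energy, from the two partners' complex.

I take the energies next. The product side comes with an energy change of -57.0 kcal/mol, between the path's two minima. Now the height of the transition state. The step has a 27.4 kcal/mol barrier. The blind forecast of 26.0 kcal/mol for the barrier proved 1.4 kcal/mol too low. The start is one located arrangement of the partners, in one conformer, which need not be the lowest.

I move on to the bonds. GFN2-xTB yielded the Wiberg bond orders and the charges. I look at the bonds drawn in the reactants. The transition state shows a C2-C1 bond order of 2.56 in the transition structure, an N7-N6 bond order of 1.44 and an N6-N4 bond order of 2.04.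

Now the new bond at the terminal carbon. The transition state has a C2-N4 bond order of 0.33 and a C2-N4 distance of 2.02 Å. The forecast of 2.02 Å for C2-N4 turned out right to the printed digit. The product side has C2-N4 measuring 1.36 Å at the path's product end, and I note it for comparison with its partner, a C1-N7 distance of 1.37 Å at the product end of the path.

Then the new bond at the internal carbon. The transition state has a C1-N7 bond order of 0.22 at the saddle and a C1-N7 distance of 2.25 Å at the saddle. The forecast of 2.18 Å for C1-N7 was 0.07 Å too short.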